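`COC[C:2]1=[CH:4][CH2:7][S:5](=O)(=O)[C@H:9]1C`

Read the ring first. The sulfur S5 carries two oxygens and is bonded to C7, a plain methylene, and to C9, which bears a methyl group. C9 is joined to C2, which bears the methoxymethyl group. C2 is doubly bonded to C4, a carbon with one hydrogen, and C4 is bonded to C7, which completes the ring.

The step as drawn is `COC[C:2]1=[CH:4][CH2:7][S:5](=O)(=O)[C@H:9]1C>>COC/[C:2]([CH:4]=[CH2:7])=[CH:9]/C.O=[S:5]=O`. As drawn, from left to right, this step is a cheletropic loss of sulfur dioxide from a 3-sulfolene to a diene. C7-S5 and C9-S5 both break. C7-C4 rises to a double bond, C2-C9 rises to a double bond, and C4-C2 drops to a single bond.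

The forecaster reasoned that the methyl group on C9 would stabilize partial radical or cation character at that end of the loosening ring. The forecaster judged the methoxymethyl group on C2 to be mostly a spectator. It expected a barrier somewhat below that of the parent ring with no substituents. The forecaster reasoned that two weak carbon-sulfur bonds would be traded for two carbon-carbon pi bonds and a very stable molecule of sulfur dioxide, a mistaken tally, since the C4-C2 pi bond is also lost and the net gain is only one carbon-carbon pi bond. It expected the products to lie below the reactant in electronic energy.

Now for the height of the climb. Energies are given in electronic energy at ωB97M-V/def2-TZVP//B3LYP-D3(BJ)/def2-SVP in the gas phase, unless something else is named, and a barrier is counted from the reactant at its lowest located minimum. The calculation finds a 39.7 kcal/mol barrier in electronic energy above the reactant at its lowest located minimum at ωB97M-V/def2-TZVP//B3LYP-D3(BJ)/def2-SVP in the gas phase. On that climb, the blind forecast of 32.0 kcal/mol for the barrier in electronic energy above the reactant at its lowest located minimum at ωB97M-V/def2-TZVP//B3LYP-D3(BJ)/def2-SVP in the gas phase lies 7.7 kcal/mol under the calculated value.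

The first correction brings a 37.5 kcal/mol barrier in electronic energy with zero-point energy above the reactant at its lowest located minimum at ωB97M-V/def2-TZVP//B3LYP-D3(BJ)/def2-SVP in the gas phase. Next in the series stands a 38.0 kcal/mol barrier in enthalpy above the reactant at its lowest located minimum at ωB97M-V/def2-TZVP//B3LYP-D3(BJ)/def2-SVP in the gas phase.

Then comes a 36.5 kcal/mol barrier in free energy (harmonic, 1 atm) above the reactant at its lowest located minimum at ωB97M-V/def2-TZVP//B3LYP-D3(BJ)/def2-SVP in the gas phase. The free energy of activation is the gap between the reactant and the saddle point on that scale, the figure a rate estimate starts from. A second treatment of the soft modes yields a 36.7 kcal/mol barrier in free energy (low modes after Grimme, 1 atm) above the reactant at its lowest located minimum at ωB97M-V/def2-TZVP//B3LYP-D3(BJ)/def2-SVP in the gas phase. With the other standard state, the two figures read as a 36.5 kcal/mol barrier in free energy (harmonic, 1 M) above the reactant at its lowest located minimum at ωB97M-V/def2-TZVP//B3LYP-D3(BJ)/def2-SVP in the gas phase and a 36.7 kcal/mol barrier in free energy (low modes after Grimme, 1 M) above the reactant at its lowest located minimum at ωB97M-V/def2-TZVP//B3LYP-D3(BJ)/def2-SVP in the gas phase.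

Where the step leads is the last question. The computed answer is a reaction energy in electronic energy between the minima at the two ends of the path at ωB97M-V/def2-TZVP//B3LYP-D3(BJ)/def2-SVP in the gas phase that comes to 17.6 kcal/mol. Beside it stands a reaction energy in electronic energy between the minima at the two ends of the path at B3LYP-D3(BJ)/def2-SVP in the gas phase that comes to 3.7 kcal/mol. The third figure is a reaction energy in electronic energy between the separate, relaxed molecules of the two sides at ωB97M-V/def2-TZVP//B3LYP-D3(BJ)/def2-SVP in the gas phase that comes to 20.0 kcal/mol. The blind forecast of -10.0 kcal/mol for the reaction energy in electronic energy between the separate, relaxed molecules of the two sides at ωB97M-V/def2-TZVP//B3LYP-D3(BJ)/def2-SVP in the gas phase lies 30.0 kcal/mol under the calculated value.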